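Question: what numbers can stand for the barrier of the ring closure `[CH2:4]=[CH:6][CH:1]=[CH2:3].CC(=O)/[CH:7]=[CH:8]/Cl>>CC(=O)[C@@H:7]1[CH2:4][CH:6]=[CH:1][CH2:3][C@H:8]1Cl`, and from which starting point is each of them counted?

Answer. Begin with the structures as drawn. The diene `[CH2:4]=[CH:6][CH:1]=[CH2:3]` carries only hydrogen atoms, and its two methylene ends are C4 and C3. In the second reactant `CC(=O)/[CH:7]=[CH:8]/Cl` the acetyl group sits on C7 and the chlorine atom on C8, on opposite sides of the double bond. Two bonds form, C4-C7 and C3-C8. C6-C1 rises to a double bond. C4-C6 drops to a single bond, C1-C3 drops to a single bond, and C7-C8 drops to a single bond. At the transition state the reacting atoms form a ring of six atoms, endo, with the diene s-cis. How high is this saddle point, and how does the answer depend on the kind of energy and on the zero of the count?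

A convention comes before any value: barriers are counted from the separated molecules; unless something else is named they are given in electronic energy, in the gas phase, at ωB97M-V/def2-TZVP//B3LYP-D3(BJ)/def2-SVP. For this step the calculation gives a barrier of 17.3 kcal/mol in electronic energy above the separated molecules at ωB97M-V/def2-TZVP//B3LYP-D3(BJ)/def2-SVP in the gas phase.

Now comes the kind of energy. As for vibrations at rest, going from electronic energy to electronic energy with zero-point energy at B3LYP-D3(BJ)/def2-SVP in the gas phase raises the barrier, counted from the separated molecules, by 2.0 kcal/mol. In enthalpy the same saddle point has a barrier of 18.3 kcal/mol in enthalpy above the separated molecules at ωB97M-V/def2-TZVP//B3LYP-D3(BJ)/def2-SVP in the gas phase. With the harmonic entropy included, the computed value is a barrier of 31.8 kcal/mol in free energy (harmonic, 1 atm) above the separated molecules at ωB97M-V/def2-TZVP//B3LYP-D3(BJ)/def2-SVP in the gas phase. In the treatment of low modes after Grimme, the entropy of each vibration lies between that of a harmonic oscillator and that of a free rotor, closer to the rotor the softer the vibration is, while zero-point energy and enthalpy remain harmonic. Treated in this way, the step shows a barrier of 32.5 kcal/mol in free energy (low modes after Grimme, 1 atm) above the separated molecules at ωB97M-V/def2-TZVP//B3LYP-D3(BJ)/def2-SVP in the gas phase. Changing the standard state leads to a barrier of 30.6 kcal/mol in free energy (low modes after Grimme, 1 M) above the separated molecules at ωB97M-V/def2-TZVP//B3LYP-D3(BJ)/def2-SVP in the gas phase.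

What remains is the starting point. The two partners form a complex, and this complex is a second zero. Counted from it, the optimised structures yield a barrier of 19.1 kcal/mol in electronic energy above the complex of the two partners at ωB97M-V/def2-TZVP//B3LYP-D3(BJ)/def2-SVP in the gas phase. The free energy from the same zero comes out as a barrier of 22.3 kcal/mol in free energy (low modes after Grimme, 1 atm) above the complex of the two partners at ωB97M-V/def2-TZVP//B3LYP-D3(BJ)/def2-SVP in the gas phase. At the level of the geometries, counted from the complex of the two partners the barrier in electronic energy at B3LYP-D3(BJ)/def2-SVP in the gas phase is 3.5 kcal/mol higher than counted from the separated molecules. One caution: in a basis of this size each partner borrows the other's basis functions once the two are close, which lowers the complex and the transition state by a few kcal/mol against the separated molecules (basis-set superposition).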